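The bonds to be made and broken are read from the labels of the reaction as drawn: `[F:7][C:9][F:2].CC(C)(c1ccc([N+](=O)[O-])cc1)[C:1]#[CH:8]>>CC(C)(c1ccc([N+](=O)[O-])cc1)[C:1]1=[CH:8][C@@:9]1([F:7])[F:2]`. As drawn, from left to right, this step is an addition of a singlet carbene to an alkyne (a cyclopropene forms).

Two bonds form, C9-C8 and C9-C1, and no bond breaks as drawn. Both new bonds start from the same atom, C9. That atom is the carbene carbon of `[F:7][C:9][F:2]`: it stands between two fluorines, F7 and F2, and carries no other substituent. The other molecule, `[CH:8]#[C:1]C(C)(C)c1ccc([N+](=O)[O-])cc1`, is a terminal alkyne, and its triple bond joins C8 to C1. C8 is the terminal carbon and bears one hydrogen. C1 is the internal carbon; it bears a quaternary carbon, which in turn bears two methyl groups and a benzene ring. That ring carries a nitro group para to the quaternary carbon. The two ends of the triple bond are therefore unlike: one end bears a hydrogen, and the other bears a fully substituted carbon. The nitro group and the two methyl groups stand on no reacting atom.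

In `CC(C)([C:1]1=[CH:8][C:9]1([F:7])[F:2])c1ccc([N+](=O)[O-])cc1` a three-membered ring is new. Its members are C1, C8 and C9. The C8-C1 bond, a triple bond in the alkyne, is a double bond in this ring. C9 now bears F7 and F2 along with its two ring bonds, C8 keeps its hydrogen, and C1 keeps the quaternary carbon. The methyl groups and the nitro-substituted benzene ring are drawn alike on both sides of the arrow.

Both barriers are electronic energies in the gas phase, counted from the separated molecules, on geometries from B3LYP-D3(BJ)/def2-SVP. From B3LYP-D3(BJ)/def2-SVP to B3LYP-D3(BJ)/def2-TZVP this step's barrier goes from 4.1 kcal/mol to 7.6 kcal/mol: by +3.5 kcal/mol. Among the 30 steps of its class computed alike the median move is +2.9 kcal/mol; between +2.3 kcal/mol and +3.5 kcal/mol lie eight of ten: this step lies at the upper edge of that span. What to allow for on a next step of this class computed alike: 0.6 kcal/mol around the barrier at B3LYP-D3(BJ)/def2-SVP with the class's median added, as in eight of ten or more of these steps. This step's own sum, 7.0 kcal/mol, misses its barrier at B3LYP-D3(BJ)/def2-TZVP by 0.6 kcal/mol: within the allowance; with nothing added the two barriers lie 3.5 kcal/mol apart; this step is one of the 30 steps counted.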